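`COc1ccc(/[C:1]([CH:4]=[O:9])=[C:5](\C)[CH3:8])cc1`

A benzene ring with a methoxy group opposite its point of attachment sits on C1. The same carbon bears the aldehyde carbon C4, whose oxygen is O9, and it is double-bonded to C5, which carries two methyl groups. One of those methyl carbons is C8, and H8 is one of its hydrogens. Written with labels, the step is `COc1ccc(/[C:1]([CH:4]=[O:9])=[C:5](\C)[CH3:8])cc1>>COc1ccc(/[C:1](=[CH:4]/[OH:9])[C:5](C)=[CH2:8])cc1`. The step drawn here, read from left to right, is a [1,5] sigmatropic shift of hydrogen from a methyl group, cis to the carbonyl group, to the oxygen of an enone or enal, giving a dienol. Reading across the arrow, H8-C8 breaks and H8-O9 forms. Along the chain of heavy atoms between those two ends, C8-C5 rises to a double bond, C5-C1 drops to a single bond, C1-C4 rises to a double bond, and C4-O9 drops to a single bond. O9 becomes the oxygen of a hydroxyl group on C4, and C8 becomes a methylene end on C5.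

The saddle point and the minima on both sides were optimised at B3LYP-D3(BJ)/def2-SVP. Three further levels are single points on those structures. How high does the saddle point stand above the reactant? How far does the product lie from the reactant? And how far do these two numbers differ from one level to the next? What follows is electronic energy at B3LYP-D3(BJ)/def2-SVP in the gas phase wherever nothing else is named, with each barrier counted from the reactant at its lowest located minimum. For the passage of H8 from C8 to O9, the optimisation level itself yields a barrier above the reactant at its lowest located minimum, in electronic energy at B3LYP-D3(BJ)/def2-SVP in the gas phase that comes to 25.8 kcal/mol. The step carries a reaction energy of 8.6 kcal/mol between the reactant and the product, each at its lowest located minimum, in electronic energy at B3LYP-D3(BJ)/def2-SVP in the gas phase.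

Next comes B3LYP-D3(BJ)/6-31G(d), which keeps the functional of the optimisation and takes another basis set. This single point yields a barrier above the reactant at its lowest located minimum, in electronic energy at B3LYP-D3(BJ)/6-31G(d)//B3LYP-D3(BJ)/def2-SVP in the gas phase that comes to 29.5 kcal/mol. For the two end structures it returns a reaction energy of 12.4 kcal/mol between the reactant and the product, each at its lowest located minimum, in electronic energy at B3LYP-D3(BJ)/6-31G(d)//B3LYP-D3(BJ)/def2-SVP in the gas phase. With B3LYP-D3(BJ)/def2-SVP as the reference, B3LYP-D3(BJ)/6-31G(d)//B3LYP-D3(BJ)/def2-SVP gives a barrier, counted from the reactant at its lowest located minimum, that is 3.7 kcal/mol higher, in electronic energy in the gas phase.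

Then the basis set of the optimisation stays and the functional changes, in PBE0-D3(BJ)/def2-SVP. Here the saddle point stands at a barrier above the reactant at its lowest located minimum, in electronic energy at PBE0-D3(BJ)/def2-SVP//B3LYP-D3(BJ)/def2-SVP in the gas phase that comes to 24.1 kcal/mol. The end structures are separated by a reaction energy of 8.0 kcal/mol between the reactant and the product, each at its lowest located minimum, in electronic energy at PBE0-D3(BJ)/def2-SVP//B3LYP-D3(BJ)/def2-SVP in the gas phase. With B3LYP-D3(BJ)/def2-SVP as the reference, PBE0-D3(BJ)/def2-SVP//B3LYP-D3(BJ)/def2-SVP gives a barrier, counted from the reactant at its lowest located minimum, that is 1.7 kcal/mol lower, in electronic energy in the gas phase.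

The remaining level, ωB97X-D/def2-TZVP, changes functional and basis set at once. It gives a barrier above the reactant at its lowest located minimum, in electronic energy at ωB97X-D/def2-TZVP//B3LYP-D3(BJ)/def2-SVP in the gas phase that comes to 28.9 kcal/mol. The end structures now stand apart by a reaction energy of 8.1 kcal/mol between the reactant and the product, each at its lowest located minimum, in electronic energy at ωB97X-D/def2-TZVP//B3LYP-D3(BJ)/def2-SVP in the gas phase. With B3LYP-D3(BJ)/def2-SVP as the reference, ωB97X-D/def2-TZVP//B3LYP-D3(BJ)/def2-SVP gives a barrier, counted from the reactant at its lowest located minimum, that is 3.1 kcal/mol higher, in electronic energy in the gas phase.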